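In `O=[c:3]1[o:6][c:2](-c2cccc(-c3ccccc3Cl)c2)[n:5][s:8]1>>O=[C:3]=[O:6].Clc1ccccc1-c1cccc([C:2]#[N+:5][S-:8])c1`, two bonds have to break, C2-O6 and S8-C3, and no two atoms that stand apart on the left are joined on the right. As drawn, from left to right, this step is a loss of carbon dioxide from a 1,3,4-oxathiazol-2-one to a nitrile sulfide. The reactant `O=[c:3]1[o:6][c:2](-c2cccc(-c3ccccc3Cl)c2)[n:5][s:8]1` is a five-membered ring of C3, O6, C2, N5 and S8, with the chlorine-bearing biaryl group on C2 and a carbonyl oxygen on C3. Once C2-O6 and S8-C3 are cut, O6 belongs to C3 alone, C3-O6 rises to a double bond, and C2-N5 rises to a triple bond. What stays behind is `[S-:8][N+:5]#[C:2]c1cccc(-c2ccccc2Cl)c1`, in which C2, N5 and S8 form an open chain, with a formal positive charge on N5 and a formal negative charge on S8.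

A sceptic needs three things from this. How high is the barrier to cutting the ring? How much energy separates the reactant from the two separate products? And how much of each figure belongs to the level that produced it?

The geometries come from one source: the saddle point and the minima on both sides were optimised at B3LYP-D3(BJ)/def2-SVP in gas phase, and every other level here is a single point on them. Energies are given in electronic energy at B3LYP-D3(BJ)/def2-SVP in the gas phase, unless something else is named, and a barrier is counted from the reactant at its lowest located minimum. What does the optimising level say of the climb? The calculation arrives at a barrier in electronic energy above the reactant at its lowest located minimum at B3LYP-D3(BJ)/def2-SVP in the gas phase that comes to 33.9 kcal/mol. And what lies between the two sides? For that, it has a reaction energy in electronic energy between the separate, relaxed molecules of the two sides at B3LYP-D3(BJ)/def2-SVP in the gas phase that comes to 14.7 kcal/mol.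

Can these two figures be trusted alone? The test begins with a single point that yields a barrier in electronic energy above the reactant at its lowest located minimum at B3LYP/6-31G(d)//B3LYP-D3(BJ)/def2-SVP in the gas phase that comes to 34.5 kcal/mol. For the two sides it brings a reaction energy in electronic energy between the separate, relaxed molecules of the two sides at B3LYP/6-31G(d)//B3LYP-D3(BJ)/def2-SVP in the gas phase that comes to 10.3 kcal/mol. How large is the shift in the barrier? In electronic energy in the gas phase, the change from B3LYP-D3(BJ)/def2-SVP to B3LYP/6-31G(d)//B3LYP-D3(BJ)/def2-SVP moves the barrier, counted from the reactant at its lowest located minimum, by 0.6 kcal/mol, which counts as about the same.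

What happens under another functional, with the basis set of the optimising level kept? The answer comes from PBE0-D3(BJ)/def2-SVP, which returns a barrier in electronic energy above the reactant at its lowest located minimum at PBE0-D3(BJ)/def2-SVP//B3LYP-D3(BJ)/def2-SVP in the gas phase that comes to 40.1 kcal/mol. Its figure for the two sides is a reaction energy in electronic energy between the separate, relaxed molecules of the two sides at PBE0-D3(BJ)/def2-SVP//B3LYP-D3(BJ)/def2-SVP in the gas phase that comes to 21.7 kcal/mol. The shift needs stating as well: in electronic energy in the gas phase, the change from B3LYP-D3(BJ)/def2-SVP to PBE0-D3(BJ)/def2-SVP//B3LYP-D3(BJ)/def2-SVP raises the barrier, counted from the reactant at its lowest located minimum, by 6.2 kcal/mol.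

Two levels remain, and each carries a new functional and a new basis set. The first of them, M06-2X/6-311+G(d,p), delivers a barrier in electronic energy above the reactant at its lowest located minimum at M06-2X/6-311+G(d,p)//B3LYP-D3(BJ)/def2-SVP in the gas phase that comes to 38.2 kcal/mol. The two sides then stand at a reaction energy in electronic energy between the separate, relaxed molecules of the two sides at M06-2X/6-311+G(d,p)//B3LYP-D3(BJ)/def2-SVP in the gas phase that comes to 15.6 kcal/mol. Against the optimising level, in electronic energy in the gas phase, the change from B3LYP-D3(BJ)/def2-SVP to M06-2X/6-311+G(d,p)//B3LYP-D3(BJ)/def2-SVP raises the barrier, counted from the reactant at its lowest located minimum, by 4.3 kcal/mol.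

The last single point to question brings a barrier in electronic energy above the reactant at its lowest located minimum at ωB97X-D/def2-TZVP//B3LYP-D3(BJ)/def2-SVP in the gas phase that comes to 41.0 kcal/mol. Between the two sides it places a reaction energy in electronic energy between the separate, relaxed molecules of the two sides at ωB97X-D/def2-TZVP//B3LYP-D3(BJ)/def2-SVP in the gas phase that comes to 17.0 kcal/mol. Its shift completes the account: in electronic energy in the gas phase, the change from B3LYP-D3(BJ)/def2-SVP to ωB97X-D/def2-TZVP//B3LYP-D3(BJ)/def2-SVP raises the barrier, counted from the reactant at its lowest located minimum, by 7.0 kcal/mol.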